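`C[CH:6]=[N+:1]=[N-:7].C[C:9](C)=[CH2:8]`

Diazoethane carries one methyl group and one hydrogen on its carbon C6, which is joined to the central nitrogen N1; next to N1 stands the terminal nitrogen N7, which bears no substituent. As drawn, N1 has a formal positive charge and N7 a formal negative charge. Isobutene offers the double bond C8-C9 with two different ends: C8 is a methylene end with two hydrogens, and C9 carries two methyl groups and no hydrogen. The reaction as drawn is `C[CH:6]=[N+:1]=[N-:7].C[C:9](C)=[CH2:8]>>C[C@H:6]1[N:1]=[N:7][C:9](C)(C)[CH2:8]1`. Three atoms of the diazo unit, C6, N1 and N7, meet the two alkene carbons. The labels show how the ends pair up: the carbon with the single methyl group, C6, binds the methylene end C8, and the terminal nitrogen N7 binds the dimethyl-substituted carbon C9. C6-C8 is a new bond and N7-C9 is a new bond, so two bonds form in this step. C6-N1 drops to a single bond, and C8-C9 drops to a single bond. The link between the two nitrogens is drawn as a double bond on both sides of the arrow, and in the product both nitrogens carry no formal charge. The product ring has five atoms, in the order C6, N1, N7, C9, C8 and back to C6. In that ring C6 keeps its methyl group and its hydrogen and is a stereocentre, C8 is a methylene group between the two substituted carbons, and C9 keeps both methyl groups and has no hydrogen. At the saddle point the reacting atoms form a ring of five atoms. No structure was relaxed in a solvent: each number there rests on single points at the gas-phase geometries and is set against the gas phase; energies are electronic, at B3LYP-D3(BJ)/def2-SVP, the barrier counted from the complex of the two partners; 0.5 kcal/mol or less counts as about the same. For this cycloaddition the calculation gives a barrier of 16.8 kcal/mol in the gas phase. With the conductor-like model, acetonitrile raises the barrier by 0.3 kcal/mol; toluene raises it by 0.2 kcal/mol: both count as about the same as in the gas phase. With SMD, acetonitrile leaves the barrier unchanged to the tenth of a kcal/mol; toluene lowers it by 0.1 kcal/mol: both count as about the same as in the gas phase. Which of the two continuum models is used, the conductor-like one or SMD, moves the barrier by no more than 0.5 kcal/mol for either solvent. The charges are IAO charges. The labelled atoms are C6, N1 and N7 of the diazo unit and C8 and C9 of the alkene; at them C6-C8 and N7-C9 form, while C6-N1 and C8-C9 each drop to a single bond. At the transition state the labelled atoms bear 0.31 e less charge, signs aside, than at the reactant end of the path. In every 100 steps computed alike whose labelled atoms bear over 0.10 e less charge, signs aside, at the transition state, acetonitrile in the conductor-like model lowers the barrier in 31, raises it in 33 and leaves it about the same in 36: this step belongs to the 36 with about the same barrier; in SMD acetonitrile leaves this step's barrier about the same.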